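Which bonds have to be made and broken in `F/[CH:2]=[CH:1]/[CH:3]=[CH2:7].C=CC(=O)[CH:6]=[CH2:8]>>C=CC(=O)[C@@H:6]1[C@@H:2](F)[CH:1]=[CH:3][CH2:7][CH2:8]1`, and how high is the barrier of this step?

As drawn, from left to right, this step is a Diels-Alder reaction. Two new carbon-carbon bonds have to be made: C7-C8 and C2-C6. C1-C2, C7-C3 and C8-C6 each drop to a single bond, and C3-C1 rises to a double bond.

Now look at the two molecules. The diene is `F/[CH:2]=[CH:1]/[CH:3]=[CH2:7]`, a chain of four carbons in the sequence C2, C1, C3, C7, with double bonds at C2-C1 and C3-C7 joined through C1-C3. Its end atom C2 bears a fluorine atom and a hydrogen, and its other end atom, C7, is a methylene end. The second molecule is `C=CC(=O)[CH:6]=[CH2:8]`, a ketone with a vinyl group on each side of its carbonyl. One of these vinyl groups reacts: C6 is the carbon bonded to the carbonyl, and C8 is its methylene end. The other vinyl group and the carbonyl group stand outside the list of changing bonds.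

The fluorine-bearing end of the diene, C2, joins the carbonyl-bearing carbon C6, and the methylene ends C7 and C8 join each other. At the saddle point, the reacting atoms form a ring of six atoms, and the shape in the calculation is exo, with the carbonyl group s-cis to the reacting C8-C6 double bond.

The product `C=CC(=O)[C@H:6]1[CH2:8][CH2:7][CH:3]=[CH:1][C@@H:2]1F` has a new ring of six carbon atoms, whose one double bond lies between C1 and C3. In it, C2 bears the fluorine atom and a hydrogen, C6 bears a hydrogen and the carbonyl with its vinyl group, and C7 and C8 are methylene groups.

Both barriers are electronic energies in the gas phase, counted from the separated molecules, on geometries from B3LYP-D3(BJ)/def2-SVP. Between B3LYP-D3(BJ)/def2-SVP and ωB97M-V/def2-TZVP this step's barrier moves by +7.4 kcal/mol: from 7.3 kcal/mol to 14.7 kcal/mol. For that change the class's median is +6.7 kcal/mol over 3,831 steps computed alike; eight of ten lie between +4.2 kcal/mol and +8.0 kcal/mol; this step lies inside that span. For a next step of this class computed alike: add the class's median to the barrier at B3LYP-D3(BJ)/def2-SVP and allow for 2.5 kcal/mol: so near the sum came to the barrier at ωB97M-V/def2-TZVP in eight of ten or more of these steps. On this step itself 7.3 kcal/mol with the median added gives 14.0 kcal/mol, 0.7 kcal/mol from the 14.7 kcal/mol at ωB97M-V/def2-TZVP: within that allowance.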